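Let's start at the reactant end of the path, with the two molecules just as they are drawn, and I want you to read the whole step off the structures: `[CH:1]#[N+:3][CH2-:7].FC(F)(F)OC[C:9]#[CH:5]>>FC(F)(F)OC[C:9]1=[CH:5][CH2:7][N:3]=[CH:1]1`. Take the left partner. C1 carries one hydrogen and is triply bonded to N3, and N3 is bonded on its other side to C7, a methylene end. N3 bears a formal positive charge and C7 a formal negative one. So you have a chain of three heavy atoms, and its two ends are C1 and C7. Now take the right partner. C9 and C5 share a triple bond, C5 carries one hydrogen, and C9 carries a methylene group whose oxygen holds the trifluoromethyl group.

The step drawn here, read from left to right, is a 1,3-dipolar cycloaddition of a nitrile ylide to an alkyne.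

Now compare the two sides of the arrow. The product is drawn with a five-membered ring. Walk round it and you meet C9, C5, C7, N3 and C1, and then C9 again. Two new bonds are needed for that ring, C1-C9 and C7-C5. C9-C5 and C1-N3 are each drawn as a triple bond on the left and as a double bond on the right. The side chain on C9 is drawn alike on both sides.

You need one footing for everything that comes next. What follows is electronic energy at B3LYP-D3(BJ)/def2-SVP in the gas phase wherever nothing else is named, with each barrier counted from the complex of the two partners. And by bond order is meant the Wiberg bond order in the IAO basis, by charge the IAO charge.

Where do C1-C9 and C7-C5 stand near the start of the stretch? At 3% of the stretch of the path in which the bonds change the electronic energy at B3LYP-D3(BJ)/def2-SVP in the gas phase is 4.6 kcal/mol above the complex of the two partners, with C1-C9 at 2.72 Å (bond order 0.07), C7-C5 at 2.68 Å (0.07).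

For the pair of new bonds C1-C9 and C7-C5, how high is the barrier? The climb comes out as a 7.6 kcal/mol barrier in electronic energy above the complex of the two partners at B3LYP-D3(BJ)/def2-SVP in the gas phase, and beside it stands a 9.2 kcal/mol barrier in electronic energy above the complex of the two partners at ωB97M-V/def2-TZVP//B3LYP-D3(BJ)/def2-SVP in the gas phase.

Where along the stretch does the transition state for C1-C9 and C7-C5 lie? The transition state lies at 25% of the stretch of the path in which the bonds change.

And how far have the changes at C1, C9, C7 and C5 come there? Judged by how far the bond changes have come at the transition state, 19% on average (under 40% early, over 60% late), the transition state is early; the per cent of the stretch says where it lies on the way, which is another measure. The path has a single stage.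

Where do C1-C9 and C7-C5 stand out towards the close of the stretch? At 96% of the stretch of the path in which the bonds change the electronic energy at B3LYP-D3(BJ)/def2-SVP in the gas phase is 71.9 kcal/mol below the complex of the two partners, with C1-C9 at 1.64 Å (bond order 0.98), C7-C5 at 1.59 Å (0.99).

At 96% of that stretch the path is not yet at its end: the energy there lies 18.0 kcal/mol above the minimum at the product end of the path. The calculation gives a reaction energy in electronic energy between the minima at the two ends of the path at B3LYP-D3(BJ)/def2-SVP in the gas phase that comes to -89.9 kcal/mol.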